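Both paths set out from the same two molecules. One is `N#CC[C:9]#[N+:5][S-:1]`, a short chain in which S1 is bonded to N5 and N5 is triply bonded to C9, with a cyanomethyl group on C9. As drawn, N5 has a formal positive charge and S1 a formal negative charge. The other is `C[C:7](c1cccnc1)=[CH2:4]`, an alkene with a methylene end at C4 and with a methyl group and a pyridine ring on C7. On either path, the chain of S1, N5 and C9 adds across C4 and C7. Each product is a five-membered ring with sulfur and nitrogen bonded to one another. Two new bonds form on each path. In both products, C9-N5 drops to a double bond and C4-C7 drops to a single bond.

The fork lies in which end of the chain meets which end of the alkene. On the path named substituted carbon at sulfur, the new bonds are C9-C4 and S1-C7, and the product is `C[C@:7]1(c2cccnc2)[S:1][N:5]=[C:9](CC#N)[CH2:4]1`. On the path named substituted carbon at carbon, the new bonds are C9-C7 and S1-C4, and the product is `C[C@:7]1(c2cccnc2)[C:9](CC#N)=[N:5][S:1][CH2:4]1`. The ring runs S1, N5, C9, C4, C7 in the one product and S1, N5, C9, C7, C4 in the other.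

The progress of a bond needs a measure, and here by bond order is meant the Wiberg bond order in the IAO basis, at B3LYP-D3(BJ)/def2-SVP. With that in hand, the open questions can be put. How far have the new bonds come at each transition state? How high is each barrier? Can the calculation tell the two paths apart?

Take the path that joins C7 to sulfur. The optimised structure has C9-C4 at 2.21 Å and S1-C7 at 3.10 Å at the transition state of the substituted carbon at sulfur path. C9-C4 stands at 28% of its change in bond order, and S1-C7 stands at 17% of its change in bond order.

Now take the path that joins C7 to C9. Its optimised structure has C9-C7 at 2.29 Å and S1-C4 at 2.64 Å at the transition state of the substituted carbon at carbon path. C9-C7 stands at 27% of its change in bond order, and S1-C4 stands at 31% of its change in bond order.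

Heights come next. The level is ωB97M-V/def2-TZVP//B3LYP-D3(BJ)/def2-SVP in the gas phase and the energies are given in electronic energy, unless something else is named; a barrier is counted from the separated molecules. Set beside each other, the barrier in electronic energy above the separated molecules at ωB97M-V/def2-TZVP//B3LYP-D3(BJ)/def2-SVP in the gas phase on the substituted carbon at sulfur path, 6.1 kcal/mol, and that on the substituted carbon at carbon path, 5.7 kcal/mol, are about the same.

Can the two paths be separated on this evidence? The barrier in electronic energy above the separated molecules at ωB97M-V/def2-TZVP//B3LYP-D3(BJ)/def2-SVP in the gas phase of the substituted carbon at carbon path and that of the substituted carbon at sulfur path lie 0.4 kcal/mol apart, which counts as about the same. As a verdict on the fork, the substituted carbon at carbon path and the substituted carbon at sulfur path lie too close to name a winner.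

The products are two different rings built from the same atoms. How do their energies compare with those of the starting molecules? In the calculation, the reaction energy in electronic energy between the separate, relaxed molecules of the two sides at ωB97M-V/def2-TZVP//B3LYP-D3(BJ)/def2-SVP in the gas phase on the substituted carbon at sulfur path, -55.8 kcal/mol, and that on the substituted carbon at carbon path, -55.6 kcal/mol, are about the same.

What remains is the character of the two transition states. Where on the way from the two molecules to the ring do they stand? The transition state is early in both paths. On the path that joins S1 to C4, how do the two new bonds stand against each other? At the transition state of the substituted carbon at carbon path, S1-C4 and C9-C7 are about equally far along.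

One last question concerns the method. How do the two barriers look when the energy comes from the method that gave the geometries? For that comparison, the barrier in electronic energy above the separated molecules at B3LYP-D3(BJ)/def2-SVP in the gas phase on the substituted carbon at carbon path, 0.9 kcal/mol, is higher than that on the substituted carbon at sulfur path, -0.2 kcal/mol.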